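Here is the problem as it is set. Take the step `CC[C:1]1(N)[N:8]=[C:9](C)[CH2:4]1>>CC[C:1](N)=[CH2:4].C[C:9]#[N:8]`, in which a four-membered ring falls apart into two molecules. How high is the barrier, and which of the two breaking bonds is further along at the transition state? The energies are electronic energies at B3LYP-D3/TZVP in the gas phase, each side as the set optimised it, each molecule on its own: the energies and the saddle point come from the RGD1 data set, which assigned the saddle point to this reaction with a trained classifier and reports no path followed from it at a DFT level. Ours are the bond orders (Wiberg, IAO basis) and the IAO charges, at B3LYP-D3(BJ)/def2-SVP on the set's geometries.

Begin with the drawn structures. In the reactant, C1, C4, C9 and N8 make up the ring. C1 carries an ethyl group and an amino group, and C9 carries a methyl group. In the products C1 and C4 stay bonded in one molecule, N8 and C9 in the other. So C4-C9 breaks and C1-N8 breaks. C1-C4 rises to a double bond, and the bond between C9 and N8 is drawn triple in the nitrile.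

What would you expect from the structures alone? The forecaster reasoned that an even cleavage of both ring bonds should be unfavourable. It reasoned that the lone pair of the amino group could stabilise positive charge on C1, so that C1-N8 should be stretched strongly. The forecaster pictured the negative charge spread over N8, C9 and C4, and it thought that C4-C9 should be stretched only moderately. It argued that charge separation should be costly without a solvent, so the geometry was expected to stay compact. For the barrier, the forecaster reasoned that the amino group should bring the value below that of related ring cleavages.

Now the saddle point itself. Its four reacting atoms form a ring, and the optimised structure has 1.72 Å for C4-C9 and 2.43 Å for C1-N8 at the transition state. On the carbon-carbon distance: the forecast of 1.75 Å for C4-C9 was 0.03 Å too long, which counts as a hit. The forecast of 2.30 Å for C1-N8 was 0.13 Å too short, which counts as a hit.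

How far has each bond come? In terms of bond order, C4-C9 stands at 34% of its change in bond order, and C1-N8 stands at 89% of its change in bond order. At the transition state, C1-N8 is further along than C4-C9.

How high is the climb? The calculation finds a 46.3 kcal/mol barrier above the reactant. As for that energy, the blind forecast of 41.0 kcal/mol for the barrier was 5.3 kcal/mol too low. Across the whole step you have a -5.2 kcal/mol reaction energy. For the way back there is a 51.5 kcal/mol reverse barrier above the separate products.

Answer: a barrier of 46.3 kcal/mol above the reactant at B3LYP-D3/TZVP; C1-N8 further along than C4-C9 at the transition state.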